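`CO[B:2](OC)[CH2:4][CH:7]=[CH2:6].c1coc([CH:5]=[O:3])n1`

On the boron atom B2 of `[CH2:6]=[CH:7][CH2:4][B:2](OC)OC` sit two methoxy groups and a three-carbon chain: B2 is bonded to the methylene carbon C4, C4 is joined to C7, and C7 carries a double bond to the terminal methylene carbon C6. In `[O:3]=[CH:5]c1ncco1` the carbonyl carbon C5 bears a hydrogen and the oxazole ring, attached at the ring carbon that lies between the ring oxygen and the ring nitrogen, and O3 is the carbonyl oxygen. The step as drawn is `CO[B:2](OC)[CH2:4][CH:7]=[CH2:6].c1coc([CH:5]=[O:3])n1>>CO[B:2](OC)[O:3][C@H:5](c1ncco1)[CH2:6][CH:7]=[CH2:4]`.

The step drawn here, read from left to right, is an allylboration of an aldehyde.

Comparing the two sides, two bonds form, C6-C5 and B2-O3, and one breaks, C4-B2. C7-C4 rises to a double bond, C6-C7 drops to a single bond, and O3-C5 drops to a single bond. The chain thus reaches C5 through its former terminal carbon, and C4 becomes the methylene end of the new double bond. B2 finishes with three oxygen atoms on it. At the transition state B2, C4, C7, C6, C5 and O3 form a ring of six atoms, a chair.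

From these structures one would expect a fairly easy step. The forecaster reasoned that B2 would be strongly electrophilic toward O3 even with two methoxy groups. The forecaster argued that an electron-poor oxazole ring would make C5 more electrophilic than in an alkyl or phenyl aldehyde. Both effects should lower the barrier, while the cost of breaking C4-B2 and reorganising the allyl fragment should work against them. The forecaster concluded that these opposing terms would fix the barrier.

The forecaster expected the change at C6-C5 to come before the change at C4-B2. It reasoned that boron and the carbonyl carbon would both be eager, and that C4-B2 would break only as the new double bond developed. The forecaster pictured a central transition state, with C6-C5 still long. The forecaster expected a single stage with no intermediate, since the bond changes would all be coupled within the same cyclic array.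

Energies enter the discussion at this stage, and energies are given in electronic energy at B3LYP-D3(BJ)/def2-SVP in the gas phase, unless something else is named, and a barrier is counted from the complex of the two partners. For the bonds, by bond order is meant the Wiberg bond order in the IAO basis.

Where does the transition state lie? The transition state comes at 51% of the stretch of the path in which the bonds change. The things to inspect in the ring at that point are the two new contacts and the old carbon-boron bond. 51% into the stretch of the path in which the bonds change, the electronic energy at B3LYP-D3(BJ)/def2-SVP in the gas phase stands at 7.9 kcal/mol above the complex of the two partners; C6-C5 is 2.32 Å long (bond order 0.28), B2-O3 is 1.58 Å long (0.65), C4-B2 is 1.74 Å long (0.68).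

The climb to this saddle point is a barrier in electronic energy above the complex of the two partners at B3LYP-D3(BJ)/def2-SVP in the gas phase that comes to 7.9 kcal/mol. Alongside it stands a barrier in electronic energy above the complex of the two partners at ωB97M-V/def2-TZVP//B3LYP-D3(BJ)/def2-SVP in the gas phase that comes to 11.8 kcal/mol. The blind forecast of 14.0 kcal/mol for the barrier in electronic energy above the complex of the two partners at B3LYP-D3(BJ)/def2-SVP in the gas phase was 6.1 kcal/mol too high. On where the saddle point lies, the blind forecast that the transition state would be central does not hold: judged by how far the bond changes have come, the transition state is early.

Do the bonds change together or one after the other? Along the path C4-B2 lags behind B2-O3. In terms of the path, B2-O3 is half changed at 42% of the stretch of the path in which the bonds change, and C4-B2 is half changed at 64% of that stretch. For the carbon-carbon bond set against the carbon-boron bond, the blind forecast that C6-C5 would change before C4-B2 along the path stays open: the calculation does not settle it.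

What do the same three bonds look like further on? 99% into the stretch of the path in which the bonds change, the electronic energy at B3LYP-D3(BJ)/def2-SVP in the gas phase stands at 21.7 kcal/mol below the complex of the two partners; C6-C5 is 1.57 Å long (bond order 0.93), B2-O3 is 1.39 Å long (1.04), C4-B2 is 2.44 Å long (0.09). At 99% of that stretch the path is not yet at its end: the energy there lies 14.0 kcal/mol above the minimum at the product end of the path. The calculation gives a reaction energy of -35.7 kcal/mol in electronic energy between the minima at the two ends of the path at B3LYP-D3(BJ)/def2-SVP in the gas phase. The blind forecast that the path would run in one stage holds: the path has a single stage.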